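What happens in this step, and how high is its barrier?

Let us read the groups off the structures as drawn, beginning with the whole reaction: `C[C:4]#[N+:6][CH-:1]/[C:2](C)=[N:7]/c1ccc(C(F)(F)F)cc1>>C[c:4]1[n:6][cH:1][c:2](C)[n:7]1-c1ccc(C(F)(F)F)cc1`.

As drawn, from left to right, this step is a ring closure of a C-imidoyl nitrile ylide to an imidazole.

The reactant is one open chain, and its reacting atoms stand in an unbroken row: C4, N6, C1, C2 and N7. C4 sits at one end of that row and carries a methyl group. A triple bond joins it to N6, which has a formal positive charge and no substituent beyond its two neighbours in the row. N6 is bonded to C1, which bears one hydrogen and a formal negative charge. C1 is bonded to C2, which carries the second methyl group and a double bond to N7. N7 sits at the other end of the row and bears a benzene ring, and that ring has a trifluoromethyl group at the para position.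

The two ends of the row are the atoms to connect. The new bond is C4-N7, and no bond breaks. Three further bonds change order in the same step, as we see when the product's ring is written with alternating single and double bonds. C4-N6, drawn triple, drops to a double bond. C2-N7, drawn double, drops to a single bond. C1-C2, drawn single, rises to a double bond.

New in the product are a five-membered ring and the loss of both formal charges. N7 now has the aryl group and bonds to both C2 and C4, N6 carries neither substituent nor charge, and C1 keeps its hydrogen.

B3LYP-D3(BJ)/def2-SVP for energies, geometries and harmonic frequencies alike, an ideal gas at 298.15 K and 1 atm; in this class one molecule passes through the saddle point, and barriers count from the reactant at its lowest located minimum.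

From electronic to Gibbs free energy a barrier adds three changes: zero-point energy, thermal enthalpy, and entropy times minus the temperature.

A correction of +1.1 kcal/mol leads from 1.2 kcal/mol in electronic energy to 2.3 kcal/mol in free energy.

The entropy term alone comes to +1.8 kcal/mol: a single molecule keeps its translation and nearly all its rotation on the way to the saddle point.

Four in five of 43 counted reactions of the class show a correction from +0.2 kcal/mol to +1.1 kcal/mol, median +0.7 kcal/mol; here it lies at the upper end of that range.

What to try on a further reaction of the class: add 0.7 kcal/mol, allow a margin of 0.5 kcal/mol; at least four cases in five stayed inside that.

Here: 1.9 kcal/mol by the sum, 2.3 kcal/mol by the calculation: 0.4 kcal/mol apart, inside the margin.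

How often such an estimate holds was counted on some computed cases of the class; for further cases it may hold less often.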